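`C[C:9]1=[C:7](c2ccncc2)[O:3][C:10](=[O:2])[C:6]1=[O:4]`

Two bonds to break, none to make: O3-C10 and C10-C6, in `C[C:9]1=[C:7](c2ccncc2)[O:3][C:10](=[O:2])[C:6]1=[O:4]>>C[C:9]([C:7](c1ccncc1)=[O:3])=[C:6]=[O:4].[C-:10]#[O+:2]`. The step drawn here, read from left to right, is a loss of carbon monoxide from a furan-2,3-dione to an alpha-oxoketene. The reactant is a five-membered ring of O3, C10, C6, C9 and C7, with one ring oxygen and four ring carbons. C10 is the lactone carbonyl carbon, double-bonded to O2 and single-bonded to both O3 and C6. C6 is the ketone carbon next to it, double-bonded to O4 and single-bonded to C9. C9 and C7 share the ring double bond. C9 carries a methyl group; C7 carries O3 and a pyridine ring, joined through the ring carbon para to the nitrogen. Breaking O3-C10 and C10-C6 takes C10 out of the ring with O2 attached, and the ring is gone. That fragment is the second product, carbon monoxide, with a triple bond C10-O2, drawn with a formal minus on C10 and a formal plus on O2. The other product is open-chain. O3-C7 rises to a double bond, a ketone carbonyl at C7. C9-C7 drops to a single bond. C6-C9 rises to a double bond, so C6 now bears two double bonds, to C9 and to O4: the ketene unit. In this class one molecule passes through the saddle point; level, geometries and harmonic frequencies: B3LYP-D3(BJ)/def2-SVP; an ideal gas, 298.15 K, 1 atm; barriers count from the reactant at its lowest located minimum. To the electronic barrier are added the changes in zero-point energy and thermal enthalpy and the entropy term, which is minus the temperature times the change in entropy. In free energy the barrier of this step reads 30.7 kcal/mol, in electronic energy 34.8 kcal/mol: they differ by the correction, -4.1 kcal/mol. By itself the entropy term is -2.0 kcal/mol: on one molecule's way to the saddle point, translation and nearly all rotation stay as they were. In the 337 steps counted for this class the median correction is -4.1 kcal/mol, four in five from -4.5 kcal/mol to -3.2 kcal/mol; this step's correction lies inside that range. Taking 4.1 kcal/mol off the electronic barrier of each of these steps gave the one in free energy to within 0.9 kcal/mol in at least four cases in five: the margin to keep. On this step the rule predicts 30.7 kcal/mol, the calculation finds 30.7 kcal/mol, 0.0 kcal/mol away, inside the margin.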